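Take the pyridine ring of `[N-:7]=[N+:1]=[N:5][c:6]1cccc(-c2ccc(Cl)cc2)[n:4]1` and look at its nitrogen, N4. It has a carbon neighbour on each side, and both neighbours carry a group. One is C6, which holds an azide group through N5. The other neighbour holds a para-chlorophenyl group, joined through a single carbon-carbon bond, with the chlorine opposite the point of attachment on that benzene ring. The three remaining carbons of the pyridine ring carry hydrogen and nothing else.

The azide group is a chain of three nitrogens: N5 on the ring, then N1, then N7 at the free end. As drawn, N1 has a formal positive charge and N7 a formal negative charge. Walk from the ring nitrogen around to the end of the chain and the atoms run N4, C6, N5, N1, N7.

In the reaction, N4-N7 forms and closes a ring over that path. C6-N5 gains double-bond character in the same step. No bond breaks as drawn, and no atom enters or leaves, so starting material and product are isomers.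

The product is `Clc1ccc(-c2ccc[c:6]3[n:5][n:1][n:7][n:4]23)cc1`. It has two fused rings: a five-membered ring of four nitrogens and one carbon, and the six-membered ring of the old pyridine. The two rings share a carbon-nitrogen bond, and the formal charges of the azide group are gone from the drawing. The para-chlorophenyl group stays on its carbon, with its chlorine in place. In the product that carbon stands next to N4, the nitrogen that now belongs to both rings. The three hydrogen-bearing ring carbons stay in the six-membered ring.

A card of this reaction's class is counted over 40 reactions that we have computed ourselves, each with a path that joins its two ends; each is, as drawn, an azide-tetrazole ring closure; all of them start from a 2-azidopyridine with a group at position 6. A barrier counts from the minimum at the reactant end of the path; all energies are electronic, at ωB97M-V/def2-TZVP//B3LYP-D3(BJ)/def2-SVP in the gas phase. From 19.6 kcal/mol to 22.3 kcal/mol run the middle eight tenths of the card's barriers; the median of all is 20.2 kcal/mol. The card's test on itself: each member is left out in turn and given the median of the others; the mean absolute error is 0.9 kcal/mol, and 88% of the estimates lie within two kcal/mol. This reaction's own estimate, made without it, is 20.2 kcal/mol. Calculated, the barrier is 19.9 kcal/mol. This barrier lies inside the span in which eight of ten of the card's barriers lie. The estimate missed by 0.3 kcal/mol, too high; that is smaller than the card's mean error of 0.9 kcal/mol. At the saddle point, for N4-N7 the card's middle eight tenths run from 1.89 Å to 1.98 Å, the card's estimate is 1.96 Å, the calculated length 1.97 Å. By how far its bonds have changed, this is an early transition state.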